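Start with the ring, in the step `CCS/[CH:8]=[CH:1]/[CH:9]=[CH2:7].CO/[CH:3]=[CH:6]/C#N>>CCS[C@H:8]1[CH:1]=[CH:9][CH2:7][C@H:3](OC)[C@H:6]1C#N`: at the saddle point the reacting atoms C8, C1, C9, C7, C3 and C6 form a ring of six atoms. As drawn, from left to right, this step is a Diels-Alder reaction. Reading the drawing, two bonds form: C7-C3 and C8-C6. C9-C1 rises to a double bond, while C7-C9, C1-C8 and C3-C6 each drop to a single bond. The diene brings the ethylthio group on C8 and a methylene end at C7. On the other partner, C3 carries the methoxy group and C6 the cyano group. This saddle point is endo, with the cyano group as the reference.

The saddle point and the minima on both sides were optimised at B3LYP-D3(BJ)/def2-SVP in gas phase, and every other level here is a single point on those geometries. Open questions for my later self: how high is the barrier at the geometry's own level, what do the two single points give for it, and how far apart do the numbers lie? Convention for these notes: what follows is electronic energy at B3LYP-D3(BJ)/def2-SVP in the gas phase, with each barrier counted from the separated molecules, wherever nothing else is named.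

This saddle point has a barrier that comes to 17.8 kcal/mol in electronic energy above the separated molecules at B3LYP-D3(BJ)/def2-SVP in the gas phase. Next on my list, the calculation has a barrier that comes to 30.0 kcal/mol in electronic energy above the separated molecules at B3LYP/6-31G(d)//B3LYP-D3(BJ)/def2-SVP in the gas phase. The remaining single point yields a barrier that comes to 15.6 kcal/mol in electronic energy above the separated molecules at PBE0-D3(BJ)/def2-SVP//B3LYP-D3(BJ)/def2-SVP in the gas phase.

Now the two ends of the step, in the same order of levels. The step carries a -36.1 kcal/mol reaction energy in electronic energy between the separate, relaxed molecules of the two sides at B3LYP-D3(BJ)/def2-SVP in the gas phase. Next comes a -25.4 kcal/mol reaction energy in electronic energy between the separate, relaxed molecules of the two sides at B3LYP/6-31G(d)//B3LYP-D3(BJ)/def2-SVP in the gas phase. The remaining single point yields a -45.1 kcal/mol reaction energy in electronic energy between the separate, relaxed molecules of the two sides at PBE0-D3(BJ)/def2-SVP//B3LYP-D3(BJ)/def2-SVP in the gas phase.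

Back to the barrier, and to how far each single point stands from the geometry's own level. From B3LYP-D3(BJ)/def2-SVP to B3LYP/6-31G(d)//B3LYP-D3(BJ)/def2-SVP the barrier, counted from the separated molecules, rises by 12.2 kcal/mol; both barriers are in electronic energy in the gas phase. For the other single point, from B3LYP-D3(BJ)/def2-SVP to PBE0-D3(BJ)/def2-SVP//B3LYP-D3(BJ)/def2-SVP the barrier, counted from the separated molecules, falls by 2.2 kcal/mol; both barriers are in electronic energy in the gas phase.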